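Question: in `CCC(=O)[N-:3][N+:5](C)=[CH2:6].Cl[C:4]#[CH:2]>>CCC(=O)[N:3]1[N:5](C)[CH2:6][C:4](Cl)=[CH:2]1`, which atoms of the two molecules join, and what does the drawing place at each of them? N3 carries a formal negative charge and a propanoyl group, with the carbonyl carbon bonded directly to it. N5, bonded to N3, carries a formal positive charge and a methyl group, and it is double-bonded to C6, a methylene end with two hydrogens. The partner is chloroethyne, in which C4 bears the chlorine, C2 bears the hydrogen, and C4-C2 is a triple bond. As drawn, from left to right, this step is a 1,3-dipolar cycloaddition of an azomethine imine to an alkyne. Two bonds form: C6-C4 forms between the methylene end and the chlorine-bearing carbon, and N3-C2 forms between the acylated nitrogen and the hydrogen-bearing carbon. C6-N5 drops to a single bond, and C4-C2 is a double bond in the product. The product `CCC(=O)[N:3]1[CH:2]=[C:4](Cl)[CH2:6][N:5]1C` has a five-membered ring of N3, N5, C6, C4 and C2, and its drawing carries no formal charges. Barriers are told in electronic energy, at B3LYP-D3(BJ)/def2-SVP; a barrier is counted from the separated molecules; every structure stays as optimised in the gas phase; a solvent model changes the energy alone. This step's barrier stands at 10.2 kcal/mol in a conductor-like polarizable continuum model of acetonitrile and at 8.8 kcal/mol in the SMD (solvation model based on density) continuum model of acetonitrile; that makes a shift of -1.4 kcal/mol. Looking at all 207 counted steps of this class, the shift of the barrier has -0.7 kcal/mol as its median and -1.3 kcal/mol to -0.3 kcal/mol as the span of eight in ten; this step, itself counted, lies below that span. If a further step of this class is in question, to get the barrier in the SMD model of acetonitrile, take 0.7 kcal/mol off the one in the conductor-like model of acetonitrile; the margin that goes with the estimate is 0.6 kcal/mol (so far does the span reach from its median); the margin is on the shift alone, not on how true either model is; the margin of this class is larger than half of its median shift (0.6 kcal/mol against 0.7 kcal/mol): in eight of ten counted steps the barrier shifts the same way, by -1.3 kcal/mol at one end and -0.3 kcal/mol at the other. On the present step 10.2 kcal/mol less 0.7 kcal/mol comes out at 9.5 kcal/mol; the calculation in the SMD model of acetonitrile gives 8.8 kcal/mol, and that leaves 0.7 kcal/mol, outside the margin; had nothing been taken off, 1.4 kcal/mol would lie between the two.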